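`[CH:3]#[N+:5][O-:1].C/[CH:6]=[N:9]/c1ccccc1`

The question: what does a methyl group on C3, in place of hydrogen, do to the step that closes a five-membered ring from two molecules?

Both reactions keep the same partner, `C/[CH:6]=[N:9]/c1ccccc1`, with its methyl group on C6 and its phenyl ring on N9, and in both the same five atoms react: O1, N5 and C3 of one molecule, C6 and N9 of the other. The hydrogen member runs as `[CH:3]#[N+:5][O-:1].C/[CH:6]=[N:9]/c1ccccc1>>C[C@@H:6]1[O:1][N:5]=[CH:3][N:9]1c1ccccc1`, and the methyl member as `C[C:3]#[N+:5][O-:1].C/[CH:6]=[N:9]/c1ccccc1>>C[C:3]1=[N:5][O:1][C@H:6](C)[N:9]1c1ccccc1`. In each, two bonds form, C3-N9 and O1-C6, in the same step. N9-C6 drops to a single bond, and C3-N5 from a triple to a double bond. The formal charges on N5 and O1 are gone in the drawn product. The one change sits on C3, an atom of the reacting set that takes on a new bond. How high is the barrier in each member? How far have the new bonds come at each transition state, and how evenly? Where does each reaction end?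

For the barriers, energies are given in electronic energy at ωB97M-V/def2-TZVP//B3LYP-D3(BJ)/def2-SVP in the gas phase, unless something else is named, and a barrier is counted from the separated molecules. From the hydrogen member to the methyl member the barrier in electronic energy above the separated molecules at ωB97M-V/def2-TZVP//B3LYP-D3(BJ)/def2-SVP in the gas phase goes down by 2.8 kcal/mol, from 11.6 kcal/mol to 8.8 kcal/mol.

Now the two transition states, each with its reacting atoms in a ring of five atoms. Here by bond order is meant the Wiberg bond order in the IAO basis, at B3LYP-D3(BJ)/def2-SVP. As for the place on the path, the transition state is early in both members. The varied group stands on C3. The bond to look at next is C3-N9, the new bond at that atom, and then O1-C6 across the ring. How far has each come in the two members? The two members are about the same in the mean share of their change in bond order that the two forming bonds have made, the share of its change in bond order that C3-N9 has made and the share of its change in bond order that O1-C6 has made, all at the transition state.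

How evenly do the two new bonds change? The synchronicity at the transition state of the methyl member, 0.81, is larger than that at the transition state of the hydrogen member, 0.66.

The step ends at `C[C@@H]1ON=CN1c1ccccc1` for the hydrogen member and at `CC1=NO[C@H](C)N1c1ccccc1` for the methyl member, and the reaction energy in electronic energy between the separate, relaxed molecules of the two sides at ωB97M-V/def2-TZVP//B3LYP-D3(BJ)/def2-SVP in the gas phase for the hydrogen member, -44.6 kcal/mol, and that for the methyl member, -44.3 kcal/mol, are about the same.

Finally, from the geometry optimisations themselves, the barrier in electronic energy above the separated molecules at B3LYP-D3(BJ)/def2-SVP in the gas phase for the methyl member, 5.5 kcal/mol, is lower than that for the hydrogen member, 8.0 kcal/mol.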